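One bond has to be made in `CC(=O)Oc1cc(C)[c:3]([N:7]=[N+:2]=[N-:4])[n:8]c1>>CC(=O)Oc1cc(C)[c:3]2[n:8](c1)[n:4][n:2][n:7]2`, namely N8-N4, and as drawn none has to be broken. The reactant is a six-membered ring with one ring nitrogen, N8. Its neighbour C3 carries the azide group through N7, and the chain runs on through N2, with its formal positive charge, to N4, with its formal negative charge. The methyl group stands on the other ring neighbour of C3, and the ester group is bonded through its oxygen to a ring carbon that touches neither C3 nor N8. C3 is bonded to both N8 and N7, so the new bond N8-N4 closes a ring. In the drawn product the formal charges are gone, and C3-N7 gains double-bond character. The product has a five-membered ring fused to the six-membered ring. The step drawn here, read from left to right, is an azide-tetrazole ring closure.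

The saddle point and the minima on both sides were optimised at B3LYP-D3(BJ)/def2-SVP in the gas phase. Three further levels enter as single points on those same structures. How high is the barrier at each of these levels, and how far does each value lie from the one at the level of the geometries? What does the reaction energy come to, and on which side of zero does it lie at each level? Unless the sentence names something else, read every energy as electronic energy at B3LYP-D3(BJ)/def2-SVP in the gas phase and every barrier as measured from the reactant at its lowest located minimum.

The two levels that share their functional with the level of the geometries come first. For the first of them, going from B3LYP-D3(BJ)/def2-SVP to B3LYP-D3(BJ)/6-31G(d)//B3LYP-D3(BJ)/def2-SVP, in electronic energy in the gas phase, lowers the barrier, counted from the reactant at its lowest located minimum, by 2.8 kcal/mol. For the second, going from B3LYP-D3(BJ)/def2-SVP to B3LYP-D3(BJ)/def2-TZVP//B3LYP-D3(BJ)/def2-SVP, in electronic energy in the gas phase, moves the barrier, counted from the reactant at its lowest located minimum, by 0.4 kcal/mol: the two values count as about the same. The remaining level brings both another functional and another basis set. In its case, going from B3LYP-D3(BJ)/def2-SVP to ωB97M-V/def2-TZVP//B3LYP-D3(BJ)/def2-SVP, in electronic energy in the gas phase, moves the barrier, counted from the reactant at its lowest located minimum, by 0.9 kcal/mol: the two values count as about the same.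

The barriers themselves come next, in the same order of levels, with the value at the level of the geometries at their head. Level after level on the same structures (the saddle point and the minima on both sides, from B3LYP-D3(BJ)/def2-SVP), the barrier in electronic energy above the reactant at its lowest located minimum in the gas phase reads 20.6 kcal/mol at B3LYP-D3(BJ)/def2-SVP, 17.8 kcal/mol at B3LYP-D3(BJ)/6-31G(d), 20.2 kcal/mol at B3LYP-D3(BJ)/def2-TZVP and 19.7 kcal/mol at ωB97M-V/def2-TZVP.

The reaction energy stands on the same structures, and it too is taken level by level. First comes a 0.7 kcal/mol reaction energy in electronic energy between the reactant and the product, each at its lowest located minimum at B3LYP-D3(BJ)/def2-SVP in the gas phase. Beside it stands a -2.4 kcal/mol reaction energy in electronic energy between the reactant and the product, each at its lowest located minimum at B3LYP-D3(BJ)/6-31G(d)//B3LYP-D3(BJ)/def2-SVP in the gas phase. The third value is a 1.1 kcal/mol reaction energy in electronic energy between the reactant and the product, each at its lowest located minimum at B3LYP-D3(BJ)/def2-TZVP//B3LYP-D3(BJ)/def2-SVP in the gas phase. The series closes with a -4.9 kcal/mol reaction energy in electronic energy between the reactant and the product, each at its lowest located minimum at ωB97M-V/def2-TZVP//B3LYP-D3(BJ)/def2-SVP in the gas phase.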